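In `CC[CH:6]=[N+:4]=[N-:5].COB(OC)[C:2]#[CH:8]>>CC[C@H:6]1[N:4]=[N:5][CH:8]=[C:2]1B(OC)OC`, two bonds have to be made, C6-C2 and N5-C8. As drawn, from left to right, this step is a 1,3-dipolar cycloaddition of a diazo compound to an alkyne. The diazo compound `CC[CH:6]=[N+:4]=[N-:5]` is a chain of three atoms, C6, N4 and N5: C6 carries an ethyl group and one hydrogen, N4 carries the formal positive charge, and the terminal atom N5 carries the formal negative charge. The alkyne `[CH:8]#[C:2]B(OC)OC` is terminal: C8 carries one hydrogen, and C2 carries a boron atom bearing two methoxy groups. The carbon end of the diazo compound, C6, pairs with the boron-bearing carbon C2, and the terminal nitrogen N5 pairs with C8, the carbon that carries hydrogen. C6-N4, double in the diazo compound, drops to a single bond, and the triple bond C2-C8 ends as a double bond. The product `CC[C@H:6]1[N:4]=[N:5][CH:8]=[C:2]1B(OC)OC` has lost both formal charges and is a five-membered ring of C6, N4, N5, C8 and C2. In this ring C6 is a stereocentre, with the ethyl group and one hydrogen beside its two ring bonds. Counted from the complex of the two partners: electronic energies, gas phase, geometries from B3LYP-D3(BJ)/def2-SVP throughout. 19.0 kcal/mol at M06-2X/def2-TZVP, 17.5 kcal/mol at ωB97M-V/def2-TZVP: this step's barrier moves by -1.5 kcal/mol between the two. In its class 54 steps are computed alike, median move -1.5 kcal/mol; eight of ten are found in the span from -2.1 kcal/mol to -1.1 kcal/mol: this step lies inside that span. The ωB97M-V/def2-TZVP barrier of a next step computed alike is estimated from its M06-2X/def2-TZVP barrier by adding the class's median, and 0.6 kcal/mol is the allowance: in the class itself that held for eight of ten or more of the steps. With no median added, this step's two barriers, 19.0 kcal/mol and 17.5 kcal/mol, are 1.5 kcal/mol apart; adding the median gives 17.5 kcal/mol and leaves 0.0 kcal/mol: within the allowance. The 54 steps counted include this step.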